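The starting material is an allyl aryl ether that carries a difluoromethyl group on the benzene ring, meta to the ether oxygen, and the product is a cyclohexadienone with the allyl group on the ring carbon between the carbonyl and the carbon bearing the difluoromethyl group.

`FC(F)[c:10]1[cH:9]cc[c:1]([O:4][CH2:11][CH:6]=[CH2:2])[cH:7]1>>FC(F)[C:10]1=[CH:9]C=C[C:1](=[O:4])[C@@H:7]1[CH2:2][CH:6]=[CH2:11]`

One bond forms, C7-C2, and one bond breaks, O4-C11.

Bond by bond, the Wiberg order (IAO basis, at B3LYP-D3(BJ)/def2-SVP) at the reactant end of the path, then at the transition state, then at the product end: C7-C2 0.00, 0.34, 0.93; O4-C11 0.94, 0.25, 0.00; C1-O4 1.07, 1.47, 1.80; C11-C6 1.02, 1.54, 1.97; C7-C1 1.38, 1.18, 0.96; C6-C2 1.97, 1.42, 1.03; C10-C7 1.38, 1.24, 1.01; C9-C10 1.42, 1.53, 1.76.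

O4-C11 is the link from the ether oxygen to the allyl methylene, and C7-C2 joins a ring carbon to the terminal methylene of the allyl group; of the bonds that form or break, O4-C11, which breaks, has come furthest at the transition state, 74% of its change in bond order, and C7-C2, which forms, least, 37%.

A synchronicity of 1 would mean that the bonds that form or break (C7-C2 and O4-C11) have all gone through the same share of their change in bond order at the transition state; it is 0.66, and the bonds that only change their order are not counted in it.

In the mode that belongs to the single imaginary frequency of 347i cm-1 at the transition state, C7-C2 has the largest share of the stretching of the two forming and breaking bonds: 56%.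

Atom by atom, the IAO charge, at B3LYP-D3(BJ)/def2-SVP, in e at the reactant end of the path, the transition state, the product end: C7 -0.20, -0.17, -0.16; C1 0.21, 0.28, 0.35; O4 -0.33, -0.45, -0.41; C11 -0.04, -0.15, -0.29; C6 -0.14, -0.16, -0.12; C2 -0.28, -0.19, -0.23; C9 -0.16, -0.15, -0.15; C10 -0.02, -0.03, 0.00.

O4 is the ether oxygen that ends as the carbonyl oxygen, and C11 is the methylene attached to it that ends as the terminal alkene carbon of the allyl group; on the way to the transition state O4 and C11 have become more negative by 0.12 e and 0.11 e: the two largest such shifts among the labelled atoms.

Added up over the changing bonds that end at one atom, the Wiberg orders at the reactant end of the path, at the transition state and at the product end come to: O4 (O4-C11 and C1-O4): 2.01, 1.72, 1.80, at the transition state neither lowest nor highest by as much as 0.10; C11 (O4-C11 and C11-C6): 1.96, 1.79, 1.97, lowest at the transition state.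

The transition state has a boat shape, with a ring of six atoms made up of O4, the three allyl carbons and two carbons of the benzene ring. For moving the allyl group from oxygen to the ring carbon, the calculation gives a barrier of 43.4 kcal/mol in electronic energy above the reactant at its lowest located minimum at ωB97M-V/def2-TZVP//B3LYP-D3(BJ)/def2-SVP in the gas phase.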